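What changes between the two sides of `Br[C:2]#[N+:4][O-:1].COC(=O)[C:9](Br)=[CH2:6]>>COC(=O)[C@@:9]1(Br)[C:2](Br)=[N:4][O:1][CH2:6]1`? The nitrile oxide `[O-:1][N+:4]#[C:2]Br` carries a bromine atom on C2, its carbon end, while its oxygen end, O1, bears a negative formal charge and N4 the positive one. The alkene `[CH2:6]=[C:9](Br)C(=O)OC` carries a bromine atom and a methyl ester group on C9, and its other end, C6, is a methylene end with two hydrogens. The step drawn here, read from left to right, is a 1,3-dipolar cycloaddition of a nitrile oxide to an alkene. Two bonds form, each joining an end of one reactant to an end of the other. C2-C9 forms between the nitrile oxide carbon and the substituted alkene carbon, and O1-C6 forms between the oxygen and the methylene end. The product `COC(=O)[C@:9]1(Br)[CH2:6][O:1][N:4]=[C:2]1Br` is one molecule with a five-membered ring made up of C2, N4, O1, C6 and C9. C2-N4, a triple bond in the nitrile oxide, drops to a double bond. C9-C6, the double bond of the alkene, drops to a single bond. No atom leaves either molecule, and no pair of bonded atoms comes apart. The product is drawn with no formal charges on N4 and O1. C9 ends as a stereocentre, drawn in a single configuration. For both reaction energies the reactant side's energy is taken off the product side's: a difference between the separate, relaxed molecules of the two sides; everything here is at B3LYP-D3(BJ)/def2-SVP in the gas phase, the geometries and harmonic frequencies too; throughout this class two molecules become one. This step's reaction energy is -46.8 kcal/mol in electronic energy and -43.5 kcal/mol with zero-point energy: a correction of +3.3 kcal/mol. Zero-point energy is what vibrations hold even at absolute zero; two molecules end as one, so free motion has turned into further vibrations, and the product side holds more zero-point energy. Over 22,029 computed steps of every class in which two molecules become one (up to 28 non-hydrogen atoms), +4.5 kcal/mol is the median correction, and from +3.4 kcal/mol to +5.6 kcal/mol lie four in five; without a class to go by, the estimate is the electronic reaction energy plus 4.5 kcal/mol, give or take 1.1 kcal/mol. That count is mostly of cycloadditions, though, and a whole class of any kind can lie outside its margin. In this class by itself 1,539 steps are counted: a median correction of +3.8 kcal/mol, with four in five from +3.0 kcal/mol to +4.6 kcal/mol; this step's own correction lies inside that range. The class's rule gives a further step's reaction energy with zero-point energy as its electronic reaction energy plus 3.8 kcal/mol, give or take 0.8 kcal/mol, that range's farthest reach from its median; the two margins come from how far the corrections scatter; the error of the level itself is in neither. For this step the coarser estimate is -42.3 kcal/mol, the computed value -43.5 kcal/mol: 1.2 kcal/mol away, outside the coarser rule's margin of 1.1 kcal/mol. With the class's median instead, -46.8 kcal/mol plus 3.8 kcal/mol makes -43.0 kcal/mol, 0.5 kcal/mol away from the computed -43.5 kcal/mol, inside the class's margin of 0.8 kcal/mol; here the class's rule comes nearer.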